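Groups on the reacting atoms, reading straight off `CC(C)(C)[CH:2]=[N+:9]=[N-:3].C/[CH:6]=[CH:8]\C=O>>CC(C)(C)[C@H:2]1[N:9]=[N:3][C@H:8](C=O)[C@@H:6]1C`: a tert-butyl group on C2, a methyl group on C6, an aldehyde group on C8. C2 is the carbon end of the diazo unit, N9 its central nitrogen, N3 its terminal nitrogen. Two bonds form, C2-C6 and N3-C8. C2-N9 and C6-C8 each drop to a single bond. The product is a five-membered ring, running C2, N9, N3, C8, C6.

The step drawn here, read from left to right, is a 1,3-dipolar cycloaddition of a diazo compound to an alkene.

What would the structures alone suggest for the barrier? The aldehyde group should pull electron density out of the alkene and lower the barrier. The forecaster reasoned that the s-cis arrangement would keep that activation. The tert-butyl group should push electron density onto the dipole carbon, but it should add a cost at the forming bond. The methyl group on C6 was thought to raise the barrier somewhat. The forecaster judged that these effects would partly offset each other. For the reaction energy, the forecaster reasoned that pi bonds are traded for new single bonds and a ring. It expected the high-energy diazo compound to make the step exothermic, and it expected eclipsing substituents around the new ring to offset some of that.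

Now the climb itself. Here the level is ωB97M-V/def2-TZVP//B3LYP-D3(BJ)/def2-SVP in the gas phase, energies are told in electronic energy and a barrier is measured from the separated molecules, save where something else is named. The saddle point comes out with a 7.6 kcal/mol barrier at ωB97M-V/def2-TZVP//B3LYP-D3(BJ)/def2-SVP in the gas phase, in electronic energy, above the separated molecules. The blind forecast of 13.0 kcal/mol for the barrier in electronic energy above the separated molecules at ωB97M-V/def2-TZVP//B3LYP-D3(BJ)/def2-SVP in the gas phase was 5.4 kcal/mol too high.

Next, the kind of energy. Zero-point energy brings a 9.4 kcal/mol barrier at ωB97M-V/def2-TZVP//B3LYP-D3(BJ)/def2-SVP in the gas phase, in electronic energy with zero-point energy, above the separated molecules. Enthalpy gives an 8.6 kcal/mol barrier at ωB97M-V/def2-TZVP//B3LYP-D3(BJ)/def2-SVP in the gas phase, in enthalpy, above the separated molecules. Free energy gives a 23.3 kcal/mol barrier at ωB97M-V/def2-TZVP//B3LYP-D3(BJ)/def2-SVP in the gas phase, in free energy (harmonic, 1 atm), above the separated molecules.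

The treatment of low modes after Grimme places each vibration's entropy between that of a harmonic oscillator and that of a free rotor, closer to the rotor the softer the vibration, while zero-point energy and enthalpy stay harmonic. That treatment gives a 23.4 kcal/mol barrier at ωB97M-V/def2-TZVP//B3LYP-D3(BJ)/def2-SVP in the gas phase, in free energy (low modes after Grimme, 1 atm), above the separated molecules. Changing the standard state as well leaves a 21.5 kcal/mol barrier at ωB97M-V/def2-TZVP//B3LYP-D3(BJ)/def2-SVP in the gas phase, in free energy (low modes after Grimme, 1 M), above the separated molecules.

Then the zero of the count: the separated molecules, or the complex they form. Starting from the complex, the calculation has a 12.2 kcal/mol barrier at ωB97M-V/def2-TZVP//B3LYP-D3(BJ)/def2-SVP in the gas phase, in electronic energy, above the complex of the two partners. The same zero in free energy gives a 15.1 kcal/mol barrier at ωB97M-V/def2-TZVP//B3LYP-D3(BJ)/def2-SVP in the gas phase, in free energy (low modes after Grimme, 1 M), above the complex of the two partners. Counted from the complex of the two partners the barrier in electronic energy at B3LYP-D3(BJ)/def2-SVP in the gas phase is 6.0 kcal/mol higher than counted from the separated molecules. The depth of the complex is no sharp number here: in a double-zeta basis close partners borrow each other's basis functions, and that lowers both the complex and the transition state by a few kcal/mol against the separated molecules.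

Now, where the step leads.

The step has a -31.0 kcal/mol reaction energy at ωB97M-V/def2-TZVP//B3LYP-D3(BJ)/def2-SVP in the gas phase, in electronic energy, between the minima at the two ends of the path. The same path shows a -22.4 kcal/mol reaction energy at B3LYP-D3(BJ)/def2-SVP in the gas phase, in electronic energy, between the minima at the two ends of the path. The calculation also gives a -37.9 kcal/mol reaction energy at ωB97M-V/def2-TZVP//B3LYP-D3(BJ)/def2-SVP in the gas phase, in electronic energy, between the separate, relaxed molecules of the two sides. The blind forecast of -38.0 kcal/mol for the reaction energy in electronic energy between the separate, relaxed molecules of the two sides at ωB97M-V/def2-TZVP//B3LYP-D3(BJ)/def2-SVP in the gas phase was 0.1 kcal/mol too low, which counts as a hit.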